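The structures as drawn set the terms of this case. The reactant `C[O:5][c:2]1[cH:3]nc[nH:1]1` is a five-membered ring holding two nitrogen atoms. The methoxy oxygen O5 sits on the ring carbon C2. On one side C2 is joined to N1, which carries a hydrogen; on the other side it is joined to C3, a ring carbon with one hydrogen and a bare ring nitrogen as its further neighbour. In the product `C[O:5][C@@H:3]1N=C[NH+:1]=[C-:2]1` the methoxy group stands on C3, which now has four substituents and is a stereocentre. C2 is drawn with a formal negative charge and N1 with a formal positive charge. Two bonds to oxygen are therefore at stake: O5-C3 forms and O5-C2 breaks. The atoms O5, C2 and C3 make up a ring of three atoms at the transition state. Nothing enters or leaves the molecule.

From these structures the forecaster reasoned that the ring would give up its cyclic delocalization and receive a pair of opposite charges on neighbouring atoms in exchange. It expected the step to cost a great deal of energy for that reason, and it expected the transition state to look like the product. The forecaster judged an alkoxy group to be a poor bridging migrator. It therefore expected the old bond to oxygen to lengthen ahead of the closing of the new one, and it expected all of this to pass through a single saddle in one continuous motion.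

Two conventions are needed to follow the path: by bond order is meant the Wiberg bond order in the IAO basis, by charge the IAO charge, and what follows is electronic energy at B3LYP-D3(BJ)/def2-SVP in the gas phase wherever nothing else is named, with each barrier counted from the minimum at the reactant end of the path. The thing to look at on the reactant side of the saddle is where the oxygen stands between its two carbon atoms. The calculation gives this position: 25% into the stretch of the path in which the bonds change, the electronic energy at B3LYP-D3(BJ)/def2-SVP in the gas phase stands at 80.5 kcal/mol above the minimum at the reactant end of the path; O5-C3 is 1.95 Å long (bond order 0.21), O5-C2 is 1.57 Å long (0.81). The location of the saddle itself is the next question, and the calculation shows that the transition state comes at 44% of the stretch of the path in which the bonds change. On that matter, the blind forecast that the transition state would be late does not hold: judged by how far the bond changes have come, the transition state is central.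

The height of the saddle is what the forecaster's argument about the ring was aimed at. For it the calculation gives a barrier of 87.4 kcal/mol in electronic energy above the minimum at the reactant end of the path at B3LYP-D3(BJ)/def2-SVP in the gas phase. On the same geometries the second method gives a barrier of 82.0 kcal/mol in electronic energy above the minimum at the reactant end of the path at ωB97M-V/def2-TZVP//B3LYP-D3(BJ)/def2-SVP in the gas phase. As for the estimate, the blind forecast of 70.0 kcal/mol for the barrier in electronic energy above the minimum at the reactant end of the path at B3LYP-D3(BJ)/def2-SVP in the gas phase came out 17.4 kcal/mol too low.

What remains to be shown is how the two bonds to oxygen share the stretch. The calculation finds that O5-C3 is half changed at 45% of the stretch of the path in which the bonds change, and that O5-C2 is half changed at 51% of that stretch. On the sequence, the blind forecast that O5-C2 would change before O5-C3 along the path is one that the numbers lean against: they put O5-C3 ahead, though not by enough on every measure for a firm call. On the form of the path, the forecast that the path would run in one stage holds: along the path the bonds change in one stage.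

Beyond the saddle, the point to inspect is the product end of the stretch, where the oxygen has its new partner and the energy of the charge-separated ring can be read. There, 100% into the stretch of the path in which the bonds change, the electronic energy at B3LYP-D3(BJ)/def2-SVP in the gas phase stands at 65.6 kcal/mol above the minimum at the reactant end of the path; O5-C3 is 1.42 Å long (bond order 0.94), O5-C2 is 2.24 Å long (0.09).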